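The forecaster thought of one ring coming apart in a single motion on seeing `C[C:1]1=[C:4](Cl)[CH2:7][O:8][S@:9](=O)[CH2:6]1>>C[C:1]([C:4](Cl)=[CH2:7])=[CH2:6].O=[S:9]=[O:8]`.

The ring holds six atoms, joined in the sequence C1, C4, C7, O8, S9, C6 and back to C1. C1 bears the methyl group, C4 bears the chlorine, and S9 bears a second oxygen outside the ring. Two bonds break, C6-S9 and C7-O8. C1-C4 drops to a single bond. C6-C1, C4-C7 and O8-S9 each rise to a double bond. The step drawn here, read from left to right, is a retro-hetero-Diels-Alder loss of sulfur dioxide from a sultine to a diene.

How high should the barrier be? The forecaster reasoned that the ring was fragile. It thought the carbon-oxygen bond in the ring was polar and weak. It assumed that the new double bonds in the products would help the ring apart. The forecaster judged that the methyl group and the chlorine would perturb the barrier only mildly, since neither stood on a breaking terminus. From all this the forecaster inferred a figure for the barrier.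

And the two breaking bonds? The forecaster expected the carbon-oxygen bond to stretch less, because it started shorter and more polar. The forecaster reasoned that the softer carbon-sulfur bond would stretch further. It guessed a length for each.

Where should the transition state lie? The forecaster pictured both bonds broken to a like degree. It concluded that the transition state would sit near neither the closed ring nor the separated fragments, and it judged that position central.

Now the climb itself. The level is ωB97M-V/def2-TZVP//B3LYP-D3(BJ)/def2-SVP in the gas phase, the energies are given in enthalpy and a barrier is counted from the minimum at the reactant end of the path, unless something else is named. The calculation gives a barrier that comes to 23.7 kcal/mol in enthalpy above the minimum at the reactant end of the path at ωB97M-V/def2-TZVP//B3LYP-D3(BJ)/def2-SVP in the gas phase. The blind forecast of 24.0 kcal/mol for the barrier in enthalpy above the minimum at the reactant end of the path at ωB97M-V/def2-TZVP//B3LYP-D3(BJ)/def2-SVP in the gas phase lies 0.3 kcal/mol over the calculated value and counts as a hit.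

What does the whole step cost from end to end? The computed answer is a reaction energy of 5.5 kcal/mol in enthalpy between the minima at the two ends of the path at ωB97M-V/def2-TZVP//B3LYP-D3(BJ)/def2-SVP in the gas phase.

How far do the breaking bonds stretch? The path starts from C6-S9 measuring 1.84 Å at the reactant end of the path and goes on to C6-S9 measuring 2.24 Å at the transition state. The forecast of 2.35 Å for C6-S9 is 0.11 Å longer than the calculated value and counts as a hit.

The carbon-oxygen bond is next. The optimised structures have C7-O8 measuring 1.42 Å at the reactant end of the path and C7-O8 measuring 1.98 Å at the transition state. The forecast of 2.05 Å for C7-O8 is 0.07 Å longer than the calculated value and counts as a hit. But the guess that the carbon-oxygen bond would stretch less does not hold: it lengthens more than the carbon-sulfur bond, though it stays the shorter of the two.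

What do the bonds look like in terms of electrons? By bond order is meant the Wiberg bond order in the IAO basis, by charge the IAO charge, at B3LYP-D3(BJ)/def2-SVP. The bond order of C6-S9 at the transition state, 0.43, and that of C7-O8, 0.39, are about the same. The carbon chain shows a bond order of 1.34 for C6-C1 at the transition state, a bond order of 1.42 for C4-C7 and a bond order of 1.36 for C1-C4. Between sulfur and the ring oxygen stands a bond order of 1.10 for O8-S9.

The charges on the atoms of the breaking bonds come next. O8 runs from -0.56 e on O8 at the reactant end of the path to -0.69 e on O8 at the transition state. C7 runs from -0.06 e on C7 at the reactant end of the path to -0.13 e on C7 at the transition state. C6 runs from -0.40 e on C6 at the reactant end of the path to -0.35 e on C6 at the transition state. S9 runs from 1.25 e on S9 at the reactant end of the path to 1.27 e on S9 at the transition state.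

How far have the breaking bonds come? C6-S9 has made 52% of its change in bond order, and C7-O8 has made 59% of its change in bond order. The two breaking bonds have made 56% of their change in bond order on average.

That leaves the look of the transition state. The blind forecast that the transition state would be central holds: the transition state is central.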